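Notes to self. Groups on and next to the reacting atoms, straight off the drawing: `[N-:5]=[N+:9]=[O:8].CC(=O)O[CH:2]=[C:7](C)C>>CC(=O)O[C@H:2]1[O:8][N:9]=[N:5][C:7]1(C)C`. As drawn, from left to right, this step is a 1,3-dipolar cycloaddition of nitrous oxide to an alkene.

The alkene carbons are C2 and C7. C2 bears one hydrogen and the ester group, attached through the single-bonded oxygen of the ester. C7 bears two methyl groups and no hydrogen. So one end of the double bond carries an oxygen substituent and the other end carries carbon substituents alone.

The other partner is a chain of three atoms, in the order N5, N9, O8, with no substituents. N9 in the middle carries the formal plus charge, N5 at one end carries the formal minus charge, and O8 at the other end is formally neutral. N9 is drawn with a double bond to each neighbour.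

Now the bonds. Two bonds form: O8-C2 and N5-C7. The oxygen end of the chain pairs with the carbon bearing the ester group, and the nitrogen end pairs with the carbon bearing the methyl groups. C2-C7 drops to a single bond. O8-N9 drops to a single bond. The ester carbonyl and the two methyl groups are in none of the bond changes, and every atom of the two reactants stays in the one product.

New in the product is a five-membered ring of C2, O8, N9, N5 and C7, with N5 and N9 drawn double bonded and no formal charges left. C2 now bears two oxygens, the ester oxygen and O8, and is drawn as a stereocentre. C7 now bears N5 beside its two identical methyl groups, so it is no stereocentre.

Both barriers count from the separated molecules, at B3LYP-D3(BJ)/def2-SVP, with geometries and harmonic frequencies of that level, as ideal gases at 298.15 K and 1 atm each; in this class two molecules meet at the saddle point. Added here are the changes in zero-point energy and thermal enthalpy and the entropy term, which is minus the temperature times the change in entropy. A correction of +12.4 kcal/mol leads from 24.0 kcal/mol in electronic energy to 36.4 kcal/mol in free energy. Two molecules become one unit at the saddle point, so free motion turns into vibration: the entropy term alone comes to +12.4 kcal/mol. 76 reactions of the class are counted: their median correction is +12.0 kcal/mol, and four of five run from +11.7 kcal/mol to +12.3 kcal/mol; here it lies over that range. A margin of 0.3 kcal/mol around the electronic barrier plus 12.0 kcal/mol took in at least four in five of these reactions: keep it for a further reaction. For this reaction the sum is 36.0 kcal/mol, the computed barrier 36.4 kcal/mol: a gap of 0.4 kcal/mol, outside the margin.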